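The bonds to be made are read from the labelled reaction `CC(=O)[C:9]#[N+:8][O-:7].CCN(C)[C:2]#[N:5]>>CCN(C)[c:2]1[o:7][n:8][c:9](C(C)=O)[n:5]1`: C9-N5 and O7-C2 are new. As drawn, from left to right, this step is a 1,3-dipolar cycloaddition of a nitrile oxide to a cyano group. The nitrile oxide `CC(=O)[C:9]#[N+:8][O-:7]` is neutral overall and carries two formal charges, plus on N8 and minus on O7. O7 is its terminal atom, and its carbon end, C9, bears an acetyl group. The second reactant, `CCN(C)[C:2]#[N:5]`, is a cyanamide: its cyano carbon C2 bears an amino nitrogen substituted with one ethyl and one methyl group, and its cyano nitrogen N5 is terminal. None of the four atoms C2, N5, O7 and C9 carries a hydrogen, on either side of the reaction. The product `CCN(C)[c:2]1[n:5][c:9](C(C)=O)[n:8][o:7]1` is a single molecule with a five-membered ring, an oxadiazole, and it carries no formal charges. In that ring, O7 lies between N8 and C2, and N5 lies between C9 and C2. C9-N8 and N5-C2, triple bonds on the reactant side, are ring bonds there, each drawn as a double bond in a Kekulé form. The geometries, the harmonic frequencies and the energies all come from one level, B3LYP-D3(BJ)/def2-SVP in the gas phase; the two reaction energies told here are taken between the separate, relaxed molecules of the two sides, as the product side's energy less the reactant side's; throughout this class two molecules become one. A correction of +4.1 kcal/mol leads from this step's reaction energy of -64.0 kcal/mol in electronic energy to -59.9 kcal/mol with zero-point energy. The correction is a change in zero-point energy, the energy that every vibration keeps even at absolute zero: where two molecules join, part of their translation and rotation turns into new vibrations, which add to the product side's zero-point energy. Leaving the class aside and counting all 22,029 computed steps in which two molecules become one, none larger than 28 non-hydrogen atoms, the median of the corrections is +4.5 kcal/mol and four in five fall between +3.4 kcal/mol and +5.6 kcal/mol; for a step whose class is not counted, that gives: electronic reaction energy plus 4.5 kcal/mol, margin 1.1 kcal/mol. That margin comes from the classes counted, most of them cycloadditions, and holds less often outside them. In this one class 66 steps are counted: median correction +4.1 kcal/mol, four fifths of them between +3.7 kcal/mol and +5.3 kcal/mol; this step's own correction lies inside that range. To estimate the reaction energy with zero-point energy of a further step of this class, add 4.1 kcal/mol to its electronic reaction energy and allow 1.2 kcal/mol (how far that range reaches from its median); it is the correction's spread that the margin measures: how accurate the reaction energy is at this level is another matter. On this step, by the count of molecules alone, -64.0 kcal/mol plus 4.5 kcal/mol gives -59.5 kcal/mol, 0.4 kcal/mol from the computed -59.9 kcal/mol: inside the count's margin of 1.1 kcal/mol. With the class's median, -64.0 kcal/mol plus 4.1 kcal/mol, the estimate for this step, -59.9 kcal/mol, meets the computed value to the tenth; of the two the class's rule lands nearer.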